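`C[C@@H:4]1[C:5](=O)[CH:1]=[C:8]1c1c(F)c(F)c(F)c(F)c1F>>C/[CH:4]=[C:8](/c1c(F)c(F)c(F)c(F)c1F)[CH:1]=[C:5]=O`

`CC(C)(C)O[C:8]1=[CH:1][C:5](=O)[C@@H:4]1C>>CC(C)(C)O/[C:8](=[CH:4]/C)[CH:1]=[C:5]=O`

The two reactions drawn here belong to one class: read from left to right, each is an electrocyclic ring opening of a cyclobutenone to a vinylketene.

In the pentafluorophenyl member and the tert-butoxy member alike, the reactant is a cyclobutenone: a four-membered carbon ring that holds a ketone carbonyl, one ring double bond and a methyl substituent on its saturated carbon. Around the ring, C4 carries the methyl group and one hydrogen, C5 is the carbonyl carbon, C1 carries one hydrogen, and C8 carries the group that differs; C1 and C8 share the ring double bond. The same bond breaks in both reactions: C5-C4, the single bond between the carbonyl carbon and the methyl-bearing carbon, and the ring opens. No bond forms between atoms that were apart. C5-C1 rises to a double bond, C8-C4 rises to a double bond, and C1-C8 drops to a single bond. The one group that is changed stands on C8. In the pentafluorophenyl member it is a phenyl ring carrying five fluorine atoms, attached through a ring carbon; in the tert-butoxy member it is a tert-butyl group attached through an oxygen atom. C8 is bonded directly to C4, an end of the bond that breaks, and is itself an end of C8-C4 and of C1-C8. Each product is an open-chain vinylketene: C5 is doubly bonded to oxygen and to C1, C1 is singly bonded to C8, and C8 is doubly bonded to C4, which retains its methyl group. The varied group remains on C8.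

Every barrier below is an electronic energy in the gas phase; gaps of 1.0 kcal/mol or less are left uncalled; one set of geometries, from B3LYP-D3(BJ)/def2-SVP, serves both levels; for either member a barrier is the height above the reactant at its lowest located minimum.

The barriers at B3LYP/def2-SVP are 31.3 kcal/mol for the pentafluorophenyl member and 29.3 kcal/mol for the tert-butoxy member; the gap is 2.0 kcal/mol, and the lower barrier is the tert-butoxy member's.

At B3LYP-D3(BJ)/def2-SVP the calculation gives 30.7 kcal/mol for the pentafluorophenyl member and 28.3 kcal/mol for the tert-butoxy member, a gap of 2.4 kcal/mol with the tert-butoxy member as the lower.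

The pentafluorophenyl member's barrier moves by -0.6 kcal/mol from B3LYP/def2-SVP to B3LYP-D3(BJ)/def2-SVP, the tert-butoxy member's by -1.0 kcal/mol; the gap between the two, counted as the tert-butoxy member's barrier less the pentafluorophenyl member's, changes from -2.0 kcal/mol to -2.4 kcal/mol, by 0.4 kcal/mol.

Over 350 counted pairs, made of 307 reactions of this class, by size, the median move is 0.6 kcal/mol for a barrier and 0.3 kcal/mol for a gap, and eight gaps of ten move by 0.7 kcal/mol or less; the order that is called at B3LYP/def2-SVP, in 221 pairs, stands at B3LYP-D3(BJ)/def2-SVP in 211, is turned round in none and is too close to call in 10; this pair is one of those counted.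

With a further pair of the class in view, the estimate of the gap at B3LYP-D3(BJ)/def2-SVP is the gap at B3LYP/def2-SVP, to within 0.7 kcal/mol in eight cases of ten; the barriers themselves move at least twice as far: 0.6 kcal/mol in the median against 0.3 kcal/mol; how true either level is lies outside these numbers.

This pair's gap moves by 0.4 kcal/mol, within the 0.7 kcal/mol that eight of ten keep; the tert-butoxy member has the lower barrier at B3LYP/def2-SVP and at B3LYP-D3(BJ)/def2-SVP alike: the order holds.

How often such an estimate holds was counted on some computed cases of the class; for further cases it may hold less often.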